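`CC(C)/[CH:7]=[S+:6]/[O-:2].C1CC([CH:3]=[CH2:8])C1`

Start with the drawing. The sulfine `CC(C)/[CH:7]=[S+:6]/[O-:2]` carries an isopropyl group on C7, and S6 stands between C7 and O2. The partner is a terminal alkene with C3 and C8 as its two double-bonded carbons, and C8 is a plain methylene end. C3 carries the one group that changes: a cyclobutyl ring, joined through carbon, in `[CH2:8]=[CH:3]C1CCC1`, and an isopropoxy group, joined through oxygen, in `[CH2:8]=[CH:3]OC(C)C`. The new bonds are C7-C3 and O2-C8. The drawn double bonds C7-S6 and C3-C8 each drop to a single bond. The changed group stands directly on an atom that gains a bond.

The forecaster reasoned that the cyclobutyl group would be a weak donor and would leave the alkene without strong polarisation. It expected the isopropoxy group to be a strong donor that would make C8 the nucleophilic end. The forecaster argued that this would be a mismatch, since C3 should bond the electrophilic C7 while the nucleophilic C8 should bond the electron-rich O2. The isopropoxy member was thought to reach a more distorted transition state. The cyclobutyl alkene was thought to escape this mismatch. The forecaster concluded that the cyclobutyl member would have the lower barrier, and it also guessed the size of the gap.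

What follows is electronic energy at ωB97M-V/def2-TZVP on geometries from B3LYP-D3(BJ)/def2-SVP in the gas phase wherever nothing else is named, with each barrier counted from the separated molecules. On the order of the two barriers, the blind forecast that the cyclobutyl member would have the lower barrier holds: the barrier in electronic energy above the separated molecules at ωB97M-V/def2-TZVP//B3LYP-D3(BJ)/def2-SVP in the gas phase for the cyclobutyl member, 22.2 kcal/mol, is lower than that for the isopropoxy member, 26.3 kcal/mol. The blind forecast of 2.5 kcal/mol for the gap by which the cyclobutyl member would lie below the other, both barriers taken in electronic energy above the separated molecules at ωB97M-V/def2-TZVP//B3LYP-D3(BJ)/def2-SVP in the gas phase, came out 1.6 kcal/mol too small, which counts as a hit. Going from the cyclobutyl group on C3 to the isopropoxy group on C3, the barrier in electronic energy above the separated molecules at ωB97M-V/def2-TZVP//B3LYP-D3(BJ)/def2-SVP in the gas phase of the isopropoxy member lies 4.1 kcal/mol above that of the cyclobutyl member.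

What do the two transition states look like? By bond order is meant the Wiberg bond order in the IAO basis, by charge the IAO charge, at B3LYP-D3(BJ)/def2-SVP. The transition state is early in both members. The first bond to ask about is C7-C3, made at the carbon that bears the changed group, and its partner in the ring closure is O2-C8. At the transition state of the cyclobutyl member, C7-C3 and O2-C8 are about equally far along. Across the pair, the two members are about the same in the mean share of their change in bond order that the two forming bonds have made, the charge on C7, the charge on O2 and the synchronicity, all at the transition state.

The atom that bears the changed group is C3, and the charge on C3 at the transition state of the cyclobutyl member, -0.17 e, is more negative than that at the transition state of the isopropoxy member, 0.04 e. C8 is the methylene end that bonds O2, and the charge on C8 at the transition state of the isopropoxy member, -0.23 e, is more negative than that at the transition state of the cyclobutyl member, -0.20 e.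

The step ends at the rings drawn in `CC(C)[C@H]1SOC[C@@H]1C1CCC1` and `CC(C)O[C@@H]1COS[C@H]1C(C)C`, and the reaction energy in electronic energy between the separate, relaxed molecules of the two sides at ωB97M-V/def2-TZVP//B3LYP-D3(BJ)/def2-SVP in the gas phase for the isopropoxy member, -31.1 kcal/mol, is higher than that for the cyclobutyl member, -36.3 kcal/mol. For a second reading of the two barriers, the barrier in electronic energy above the separated molecules at B3LYP-D3(BJ)/def2-SVP in the gas phase for the cyclobutyl member, 11.1 kcal/mol, is lower than that for the isopropoxy member, 13.4 kcal/mol.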